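`CS/[CH:6]=[CH:1]/[CH:3]=[CH2:4].FC(F)[CH:5]=[O:7]`

Two dienes, each with one group on its end carbon C6, meet the same aldehyde, which carries a difluoromethyl group on its carbonyl carbon C5: `CS/[CH:6]=[CH:1]/[CH:3]=[CH2:4].FC(F)[CH:5]=[O:7]>>CS[C@H:6]1[CH:1]=[CH:3][CH2:4][C@H:5](C(F)F)[O:7]1` and `Br/[CH:6]=[CH:1]/[CH:3]=[CH2:4].FC(F)[CH:5]=[O:7]>>FC(F)[C@@H:5]1[CH2:4][CH:3]=[CH:1][C@@H:6](Br)[O:7]1`. The methylthio member has sulfur attached to C6, and the bromo member has bromine there. The other diene end, C4, is a plain methylene end. Reading the drawing, C4-C5 and C6-O7 form, C5-O7 drops to a single bond, C1-C6 and C3-C4 drop to single bonds, and C1-C3 rises to a double bond. The product is a six-membered ring holding one oxygen. The group that changes thus sits right on an atom that gains a bond.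

The forecaster reasoned that the difluoromethyl group would pull electrons from the carbonyl and leave the aldehyde ready to accept them from the diene. The forecaster judged sulfur a much better donor into the diene than bromine. It reasoned that the methylthio group would concentrate density on C4 and would support the positive character developing at C6. Bromine was thought to do both to a much smaller degree. The forecaster expected the methylthio diene to have the clearly lower barrier, and it guessed a figure for the gap.

Unless something else is named, an energy here is an electronic energy at ωB97M-V/def2-TZVP on geometries from B3LYP-D3(BJ)/def2-SVP in the gas phase and a barrier is counted from the separated molecules. The blind forecast that the methylthio member would have the lower barrier holds: the barrier in electronic energy above the separated molecules at ωB97M-V/def2-TZVP//B3LYP-D3(BJ)/def2-SVP in the gas phase for the methylthio member, 13.5 kcal/mol, is lower than that for the bromo member, 19.3 kcal/mol. The barrier in electronic energy above the separated molecules at ωB97M-V/def2-TZVP//B3LYP-D3(BJ)/def2-SVP in the gas phase of the bromo member lies 5.8 kcal/mol above that of the methylthio member. On the size of that gap, the blind forecast of 3.5 kcal/mol for the gap by which the methylthio member would lie below the other, both barriers taken in electronic energy above the separated molecules at ωB97M-V/def2-TZVP//B3LYP-D3(BJ)/def2-SVP in the gas phase, came out 2.3 kcal/mol too small. The calculation has a second pair of barriers too, where the barrier in electronic energy above the separated molecules at B3LYP-D3(BJ)/def2-SVP in the gas phase for the methylthio member, 6.7 kcal/mol, is lower than that for the bromo member, 13.0 kcal/mol.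

Now to the transition states. The group stands on C6. The bond to ask about next is C6-O7, the one that closes on that carbon. Here C6-O7 at the transition state of the bromo member, 2.11 Å, is shorter than that bond at the transition state of the methylthio member, 2.25 Å. At the other end of the diene, C4-C5 at the transition state of the methylthio member, 1.97 Å, is shorter than that bond at the transition state of the bromo member, 2.01 Å.

For the progress of these bonds and the charges on the atoms, charges are IAO charges and bond orders are Wiberg bond orders in the IAO basis, at B3LYP-D3(BJ)/def2-SVP. Bond by bond, at the transition state of the methylthio member, C6-O7 is less advanced than C4-C5, and at the transition state of the bromo member, C6-O7 is less advanced than C4-C5. Along the path, the transition state is early in both members. At the product end, the reaction energy in electronic energy between the separate, relaxed molecules of the two sides at ωB97M-V/def2-TZVP//B3LYP-D3(BJ)/def2-SVP in the gas phase for the bromo member, -39.2 kcal/mol, is lower than that for the methylthio member, -36.4 kcal/mol.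

Then the charges, beginning on the carbon that bears the group: the charge on C6 at the transition state of the methylthio member, -0.14 e, is more negative than that at the transition state of the bromo member, -0.07 e. At the other pair of reacting carbons, the two members are about the same in the charge on C4 and the charge on C5, all at the transition state. On the aldehyde oxygen, the charge on O7 at the transition state of the methylthio member, -0.50 e, is more negative than that at the transition state of the bromo member, -0.45 e.

Does the charge on O7 at the transition state go along with the barrier here?

In this pair the lower barrier in electronic energy above the separated molecules at ωB97M-V/def2-TZVP//B3LYP-D3(BJ)/def2-SVP in the gas phase goes with the more negative charge on O7 at the transition state.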